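How high is the barrier to turning this amide? Start with the drawing: `CC[CH2:1][N:4]([C:5](=[O:2])[c:3]1sc(-c2cc(C3=CC(=O)C=CC3=O)no2)c[cH:7]1)[CH3:6]`. The thiophene holds the carbonyl carbon C5 on its ring atom C3, and C7 is the ring neighbour of C3. N4 on that carbonyl carries the methyl C6 and a propyl chain that begins at C1. At the far end of the thiophene sits an isoxazole, and the isoxazole bears a quinone. The moving part is C5-N4. What happens here is a turn about the carbon-nitrogen bond in a tertiary amide. The atoms to follow are O2 on the carbonyl and the two groups on N4. The neural network potential OrbMol v2 produced both geometries and energies. The forecast, made from the drawing alone, comes first.

The forecaster began at the bond between C5 and N4, reasoning that the nitrogen lone pair donated into the carbonyl and that turning the bond broke this donation, which made the barrier mostly a matter of lost resonance. Three things seemed to pull it below the barrier of a simple aliphatic amide: the thiophene competed for the carbonyl by donating through sulfur and the ring, the two nitrogen substituents crowded the ring in the planar form and eased at the top of the barrier, and the gas phase offered nothing to steady the polar planar form. The isoxazole and quinone were thought to pull weakly the other way, withdrawing electrons through the ring and leaving the carbonyl a little hungrier for the nitrogen lone pair. The forecaster saw the two end forms as differing only in a swap of the methyl C6 and the propyl chain across the amide plane, with the chain facing the thiophene and the hydrogen on C7 in the starting form, and the smaller methyl facing the ring in the final form, which left the chain beside O2 and made the final form slightly more stable. At the top of the barrier the nitrogen was pictured as turning pyramidal while the bond lost its double-bond character and stretched toward a single-bond length.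

The measure is gas-phase electronic energy, from the starting form. The computation finds a saddle point 10.9 kcal/mol above the start. The barrier rests on a single starting conformer. The step ends 1.3 kcal/mol above its start, leaving a return barrier of 9.6 kcal/mol. On the barrier the forecaster said 14.5 kcal/mol, which is 3.6 kcal/mol too high. The forecast of -0.2 kcal/mol for end minus start proved 1.5 kcal/mol too low. The potential stands in for ωB97M-V/def2-TZVPD.

The shape of the turn reads off the atoms around the axis. The side of O2 is held by C6 in the starting form and by C1 in the final form. In the starting form the dihedral angle O2-C5-N4-C1 is about 155°, at the top of the barrier 61°, in the final form about 5°. The torsion O2-C5-N4-C6 is about 0° in the starting form, -64° at the top of the barrier and about -165° in the final form. At the top of the barrier C6 and C1 straddle the carbonyl plane and lean toward O2. C5-N4 moves from 1.36 Å in the starting form to 1.44 Å at the top of the barrier and to 1.36 Å in the final form. The guess of 1.44 Å for the axis at the saddle point met the computed value. The total of the bond angles around N4 reads about 330° at the top of the barrier, against 356° in the starting form and 359° in the final form. C5-O2 measures 1.21 Å at the top of the barrier, against 1.22 Å in the starting form and 1.22 Å in the final form. On the thiophene side, C5-C3 goes from 1.50 Å through 1.47 Å at the top of the barrier to 1.50 Å. The tilt about C5-C3, counted from flat, goes from about 35° in the starting form to about 0° at the top of the barrier and to about 40° in the final form. A turn about C5-C3 comes with the motion. Only one of the two paths over the top was computed.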